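Take the drawing slowly with me, atom by atom: `[CH:2]#[CH:7].CO[B:6](OC)[Cl:3]>>CO[B:6](OC)/[CH:2]=[CH:7]\[Cl:3]`. What sits at the reacting atoms? On the left you have ethyne, `[CH:2]#[CH:7]`, in which C2 and C7 each carry one hydrogen and are joined by a triple bond. The two ends of ethyne are alike as drawn, and the labels alone tell you C2 from C7. Beside it stands `CO[B:6]([Cl:3])OC`, a boron compound in which B6 carries two methoxy groups and Cl3. As drawn, from left to right, this step is a haloboration of an alkyne, boron and the halogen adding to one side over four centres.

What do you find on the right? There is one molecule, `CO[B:6](/[CH:2]=[CH:7]\[Cl:3])OC`, against the two you started with. Two bonds form: C2-B6 joins boron to one carbon of ethyne, and C7-Cl3 joins chlorine to the other. One bond breaks: B6-Cl3. And the bond between the two carbons? C2-C7 is drawn double on the product side, with B6 and Cl3 drawn cis across it.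

For both reaction energies the reactant side's energy is taken off the product side's: a difference between the separate, relaxed molecules of the two sides; the class is one in which two molecules become one; the geometries, the harmonic frequencies and the energies all come from one level, B3LYP-D3(BJ)/def2-SVP in the gas phase; free energies are for ideal gases at 298.15 K, each species at 1 atm. This step's reaction energy is -20.2 kcal/mol in electronic energy and -6.6 kcal/mol in free energy: a correction of +13.6 kcal/mol. Two molecules end as one, so free motion has turned into vibration: the entropy term alone comes to +11.1 kcal/mol; beside the entropy term stands +2.5 kcal/mol of zero-point energy and thermal enthalpy. Whatever the class, over 22,021 computed steps in which two molecules become one, the largest with 28 non-hydrogen atoms, the corrections centre on a median of +18.1 kcal/mol, with four in five between +16.1 kcal/mol and +19.7 kcal/mol; without a class to go by, the estimate is the electronic reaction energy plus 18.1 kcal/mol, give or take 2.0 kcal/mol. That margin comes from the classes counted, most of them cycloadditions, and does not hold for every class: many steps that join two molecules add only about 15 kcal/mol. For the 62 steps counted in this class alone the correction has a median of +13.7 kcal/mol and spans +12.6 kcal/mol to +14.6 kcal/mol in four cases of five; this step's own correction lies inside that range. The finer rule puts the reaction energy in free energy of a further step of the class at its electronic reaction energy plus 13.7 kcal/mol, margin 1.1 kcal/mol, as far as that range reaches from the median; such a margin covers the correction alone and says nothing of how accurate either reaction energy is. For this step the count of molecules alone leads to -2.1 kcal/mol, the calculation to -6.6 kcal/mol: a gap of 4.5 kcal/mol, outside the count's margin of 2.0 kcal/mol. By the class's median, -20.2 kcal/mol plus 13.7 kcal/mol, the estimate for this step is -6.5 kcal/mol: a gap of 0.1 kcal/mol to the computed -6.6 kcal/mol, inside the class's margin of 1.1 kcal/mol; on this step the class's rule is the closer of the two.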